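`C[N:5]([C:8](N)=[O:6])[NH:2]O`

One bond has to be made, N2-O6, and one has to be given up, N5-N2. In `C[N:5]([C:8](N)=[O:6])[NH:2]O` the nitrogen N2, which carries a hydrogen and a hydroxyl group, is attached to N5. N5 also bears a methyl group and the carbonyl carbon C8. In `C/[N:5]=[C:8](\N)[O:6][NH:2]O` the same N2 is attached to O6, the former carbonyl oxygen.

What happens to the two bonds in between? N5-C8 rises to a double bond. C8-O6 drops to a single bond. The amino group on C8 and the methyl group on N5 are the same groups in both drawings.

Which atoms have to come together at the saddle point? N2 passes from N5 to O6, and these two atoms are both attached to C8. The reacting atoms N2, N5, C8 and O6 form a ring of four atoms at the transition state.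

Where do the geometries come from? The saddle point and the minima on both sides were optimised at B3LYP-D3(BJ)/def2-SVP, and every other level enters as a single point on those structures. For the energies one convention is needed: what follows is electronic energy at B3LYP-D3(BJ)/def2-SVP in the gas phase wherever nothing else is named, with each barrier counted from the minimum at the reactant end of the path.

How high is the barrier of this migration, and what does each of the other levels make of it? In the calculation, the barrier in electronic energy above the minimum at the reactant end of the path in the gas phase, always with the saddle point and the minima on both sides as optimised at B3LYP-D3(BJ)/def2-SVP, comes to 66.1 kcal/mol at B3LYP-D3(BJ)/def2-SVP, 65.5 kcal/mol at B3LYP/def2-SVP, 77.9 kcal/mol at M06-2X/def2-TZVP and 73.6 kcal/mol at ωB97M-V/def2-TZVP.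

What does the step cost between its two ends? At the geometry's own level the result is a 30.1 kcal/mol reaction energy in electronic energy between the minima at the two ends of the path at B3LYP-D3(BJ)/def2-SVP in the gas phase. The second level in the row gives a 29.1 kcal/mol reaction energy in electronic energy between the minima at the two ends of the path at B3LYP/def2-SVP//B3LYP-D3(BJ)/def2-SVP in the gas phase. The next level yields a 28.7 kcal/mol reaction energy in electronic energy between the minima at the two ends of the path at M06-2X/def2-TZVP//B3LYP-D3(BJ)/def2-SVP in the gas phase. The remaining one comes to a 28.4 kcal/mol reaction energy in electronic energy between the minima at the two ends of the path at ωB97M-V/def2-TZVP//B3LYP-D3(BJ)/def2-SVP in the gas phase.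

What does the dispersion term do to the barrier? Here, at B3LYP-D3(BJ)/def2-SVP, in electronic energy, the D3(BJ) dispersion term moves the barrier, counted from the minimum at the reactant end of the path, by 0.6 kcal/mol, which counts as about the same.

What are the shifts against the geometry's own level? In electronic energy in the gas phase, the change from B3LYP-D3(BJ)/def2-SVP to M06-2X/def2-TZVP//B3LYP-D3(BJ)/def2-SVP raises the barrier, counted from the minimum at the reactant end of the path, by 11.8 kcal/mol. In electronic energy in the gas phase, the change from B3LYP-D3(BJ)/def2-SVP to ωB97M-V/def2-TZVP//B3LYP-D3(BJ)/def2-SVP raises the barrier, counted from the minimum at the reactant end of the path, by 7.5 kcal/mol.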